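`CC/[CH:5]=[N+:9](/C)[CH2-:1].CO[C:4](C)=[CH2:8]`

Five atoms stand in the ring where the bonds change: C1, N9, C5, C4 and C8. The step as drawn runs `CC/[CH:5]=[N+:9](/C)[CH2-:1].CO[C:4](C)=[CH2:8]>>CC[C@H:5]1[N:9](C)[CH2:1][CH2:8][C@:4]1(C)OC`. As drawn, from left to right, this step is a 1,3-dipolar cycloaddition of an azomethine ylide to an alkene.

Read the left side atom by atom and trust nothing beyond the drawing. In the azomethine ylide, C1 is a methylene end with the negative formal charge. N9 carries the positive formal charge and a methyl group, and it is double-bonded to C5, which carries an ethyl group. In the alkene, C4 bears a methoxy group and a methyl group and is double-bonded to the methylene end C8.

On the right, two bonds have formed, C5-C4 and C1-C8. C5-N9 drops to a single bond. C4-C8 drops to a single bond as well. N9 is now neutral, and the ring closes through C1, C8, C4 and C5 back to N9. The transition state on this path is exo, with the methyl group on the alkene as reference. A drawing of two end points gives no heights, distances or sequence, and those have to come from the calculation.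

Energies are given in electronic energy at B3LYP-D3(BJ)/def2-SVP in the gas phase and a barrier is counted from the complex of the two partners, unless something else is named. Also, bond orders are Wiberg bond orders in the IAO basis.

Where on the way does the transition state lie? The transition state lies at 37% of the stretch of the path in which the bonds change. And how long are C5-C4 and C1-C8 at that place, and at what energy? 37% into the stretch of the path in which the bonds change, the electronic energy at B3LYP-D3(BJ)/def2-SVP in the gas phase stands at 7.0 kcal/mol above the complex of the two partners; C5-C4 is 2.40 Å long (bond order 0.26), C1-C8 is 2.49 Å long (0.27). The calculation gives the climb as a barrier that comes to 7.0 kcal/mol above the complex of the two partners, in electronic energy at B3LYP-D3(BJ)/def2-SVP in the gas phase. How high is it at a second level? The second level has a barrier that comes to 8.8 kcal/mol above the complex of the two partners, in electronic energy at ωB97M-V/def2-TZVP//B3LYP-D3(BJ)/def2-SVP in the gas phase.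

How much of their change have the two forming bonds made by then? At the transition state the two forming bonds stand, on average, at 26% of their change in bond order; under 40% counts as early and over 60% as late, so it is early; the per cent of the stretch measures something else, the place on the way. Which of the two has come further at that place? C5-C4 and C1-C8 are about equally far along at the transition state.

One saddle point proves little about the rest of the way, so a sceptic asks again: do C1-C8 and C5-C4 change together, or one after the other? Along the path C1-C8 and C5-C4 change together.

What has become of C5-C4 and C1-C8 further along? 98% into the stretch of the path in which the bonds change, the electronic energy at B3LYP-D3(BJ)/def2-SVP in the gas phase stands at 44.5 kcal/mol below the complex of the two partners; C5-C4 is 1.69 Å long (bond order 0.90), C1-C8 is 1.65 Å long (0.96). The point at 98% of that stretch is not the path's end: its energy stands 13.5 kcal/mol above the minimum at the product end of the path. The step has a reaction energy that comes to -58.0 kcal/mol between the minima at the two ends of the path, in electronic energy at B3LYP-D3(BJ)/def2-SVP in the gas phase.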